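`Oc1ccc(-[c:5]2[n:8][n:10][cH:7][n:9][n:11]2)cc1.[CH:4]#[CH:2]`

What changes, atom by atom, when this substituted ring meets acetylene? Start with what sits at the reacting atoms. On the ring, C5 carries a hydroxyphenyl group, with the hydroxyl para to the link, and C7 carries a hydrogen; on the alkyne, C4 and C2 carry one hydrogen each. The whole step as drawn is `Oc1ccc(-[c:5]2[n:8][n:10][cH:7][n:9][n:11]2)cc1.[CH:4]#[CH:2]>>Oc1ccc([C@@:5]23[N:8]=[N:10][C@@H:7]([N:9]=[N:11]2)[CH:2]=[CH:4]3)cc1`.

The step drawn here, read from left to right, is a Diels-Alder reaction of an azine with an alkyne.

The azine, `Oc1ccc(-[c:5]2[n:8][n:10][cH:7][n:9][n:11]2)cc1`, is a six-membered ring of four nitrogen atoms and two carbon atoms, in which C5 and C7 stand opposite each other. Its nitrogen atoms lie in two adjacent pairs, N8 with N10 and N11 with N9, each pair spanning the two carbons. The alkyne, `[CH:4]#[CH:2]`, is acetylene, its two carbons joined by the triple bond C4-C2. On the right stands one molecule, `Oc1ccc([C@:5]23[CH:4]=[CH:2][C@H:7]([N:9]=[N:11]2)[N:10]=[N:8]3)cc1`, a bicyclic cage with C5 and C7 as its bridgeheads. Two new bonds appear there, C5-C4 and C7-C2, and they tie the alkyne's carbons across the ring. Three bridges of two atoms now span C5 and C7: N8-N10, N11-N9 and C2-C4. Within the old ring, C5-N8, C5-N11, N10-C7 and N9-C7 each drop to a single bond, and N8-N10 and N11-N9 each rise to a double bond. C4-C2 drops from a triple to a double bond. C5 and C7 are each bonded to four atoms on the product side, and each is drawn as a stereocentre.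

The class is one in which two molecules become one; both reaction energies are taken between the separate, relaxed molecules of the two sides, the reactant side's energy being taken off the product side's; the geometries, the harmonic frequencies and the energies all come from one level, B3LYP-D3(BJ)/def2-SVP in the gas phase; free energies are for ideal gases at 298.15 K, each species at 1 atm; the entropy term of a correction is minus that temperature times the change of entropy, so a loss of entropy gives it a plus sign. The correction of this step is +13.8 kcal/mol: its reaction energy is -35.5 kcal/mol in electronic energy and -21.7 kcal/mol in free energy. The entropy term, taken alone, is +11.9 kcal/mol: joining two molecules into one turns translation and rotation into vibration; the rest of the correction, +1.9 kcal/mol, is zero-point energy and thermal enthalpy. Taking every class together, over 30,148 computed steps in which two molecules become one, none larger than 28 non-hydrogen atoms, +18.1 kcal/mol is the median correction, and from +16.0 kcal/mol to +19.8 kcal/mol lie four in five; for a step whose class is not counted, that gives the rule by the count of molecules: electronic reaction energy plus 18.1 kcal/mol, margin 2.1 kcal/mol. The margin is too narrow for some kinds of joining, though, whose correction is only about 15 kcal/mol. Counting this class alone, 182 steps give a median correction of +17.7 kcal/mol, four in five between +15.7 kcal/mol and +19.3 kcal/mol; this step lies under that range. For a further step of the class: add 17.7 kcal/mol to its electronic reaction energy to obtain the one in free energy; margin 2.0 kcal/mol (that range's widest reach from the median: at least four in five of the counted corrections are inside that margin); both margins are on the correction between the two kinds of energy, neither on the level's own error. This step by the count of molecules: -17.4 kcal/mol, against -21.7 kcal/mol from the calculation, a gap of 4.3 kcal/mol, outside the count's margin of 2.1 kcal/mol. The class's rule yields -35.5 kcal/mol plus 17.7 kcal/mol, that is -17.8 kcal/mol, and leaves 3.9 kcal/mol to the computed -21.7 kcal/mol: outside the class's margin of 2.0 kcal/mol; here the class's rule comes nearer.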